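How close can a forecast made from the structures alone come to the barrier and the transition state of this step?

Let us begin with what a forecaster would have in hand. It would see the two molecules, the bonds that change, the level of theory, the medium and the question asked, and it would see no computed number at all. The step as drawn is `C[c:1]1c(=O)o[cH:2][cH:6][cH:7]1.OC[C:9]#[CH:3]>>C[C@@:1]12C(=O)O[C@@H:2]([CH:6]=[CH:7]1)[C:9](CO)=[CH:3]2`. The step drawn here, read from left to right, is a Diels-Alder reaction of a 2-pyrone with an alkyne. Partner A is `C[c:1]1[cH:7][cH:6][cH:2]oc1=O`, which bears C1, C2, C6 and C7, and partner B is `[CH:3]#[C:9]CO`, which bears C3 and C9.

Now read the drawing with me. The ring of partner A has six atoms. C1 carries the methyl group and is joined to the carbonyl carbon, while C2 is joined to the ring oxygen. In partner B, C3 is the terminal alkyne carbon and C9 carries the hydroxymethyl group. Two bonds form, C1-C3 and C2-C9. C7-C6 rises to a double bond, while C1-C7 and C6-C2 each drop to a single bond. The triple bond C3-C9 becomes a double bond.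

Next comes the forecaster's reasoning, taken one question at a time. It reasoned that the ring would act as a four-carbon diene across C1, C7, C6 and C2. The forecaster judged this diene to be electron-poor and the hydroxymethyl group to be essentially neutral. It concluded that neither partner would be strongly activated toward the other. The forecaster assumed that an alkyne would be a poorer partner than an alkene. It also reasoned that the ring would have to give up its delocalization energy. The barrier from the complex, with the entropic cost included, was therefore expected to stand well above that of an activated pair.

For the two forming bonds, the forecaster reasoned that C3 would be the more exposed and more nucleophilic end of the alkyne. It mistook C1 for the electrophilic end of the diene, which here is C2, and it expected C3 to pair with C1, so that C1-C3 should be the more advanced bond. C2-C9 was expected to trail and to be the longer of the two. Both distances should stay in the range of partial bonding. The forecaster judged the step to be neither strongly exothermic nor strongly endothermic, and it concluded that the transition state should sit centrally along the path.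

Now we can turn to the calculation, starting with the first forming bond. The optimised structure has C1-C3 measuring 2.25 Å at the transition state. The forecast of 2.15 Å for C1-C3 was 0.10 Å too short, which counts as a hit. For the second forming bond, the calculation finds C2-C9 measuring 2.20 Å. The forecast of 2.40 Å for C2-C9 was 0.20 Å too long. C1-C3 at the transition state, 2.25 Å, is longer than C2-C9, 2.20 Å. Against these stand C1-C3 measuring 1.53 Å at the product end of the path and C2-C9 measuring 1.52 Å.

One definition comes next: by bond order is meant the Wiberg bond order in the IAO basis, by charge the IAO charge, at B3LYP-D3(BJ)/def2-SVP. With that in hand, how far have the forming bonds come? The computed structure shows a C1-C3 bond order of 0.32 at the transition state and a C2-C9 bond order of 0.34. C1-C3 has covered 32% of the way to its product bond order, and C2-C9 has covered 35% of the way to its product bond order. C2-C9 and C1-C3 are about equally far along at the transition state, with a synchronicity of 0.97 at the transition state. The two forming bonds have made 34% of their change in bond order on average at the transition state. The blind forecast that the transition state would be central does not hold: this is an early transition state.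

What about the bonds that already exist? In the ring of partner A we meet a C7-C6 bond order of 1.46 at the transition state, a C1-C7 bond order of 1.37 and a C6-C2 bond order of 1.38. Partner B contributes a C3-C9 bond order of 2.44.

Now the orbitals of the two partners. Partner A has the HOMO of partner A at -6.5 eV at B3LYP-D3(BJ)/def2-SVP and the LUMO of partner A at -1.7 eV at B3LYP-D3(BJ)/def2-SVP. Partner B has the HOMO of partner B at -7.5 eV at B3LYP-D3(BJ)/def2-SVP and the LUMO of partner B at 0.4 eV at B3LYP-D3(BJ)/def2-SVP. The gap from the HOMO of partner B to the LUMO of partner A at B3LYP-D3(BJ)/def2-SVP, 5.8 eV, is smaller than the gap from the HOMO of partner A to the LUMO of partner B at B3LYP-D3(BJ)/def2-SVP, 6.9 eV.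

That leaves the energies, and they need a convention. Energies are given in free energy (harmonic, 1 atm) at ωB97M-V/def2-TZVP//B3LYP-D3(BJ)/def2-SVP in the gas phase, unless something else is named, and a barrier is counted from the complex of the two partners. What does it cost to bring each partner into shape? The electronic distortion energy of partner A at B3LYP-D3(BJ)/def2-SVP in the gas phase, 19.7 kcal/mol, is larger than that of partner B, 12.5 kcal/mol. Between the distorted partners the calculation places an electronic interaction energy of -14.4 kcal/mol between the two distorted partners at the transition state at B3LYP-D3(BJ)/def2-SVP in the gas phase. The path has a single stage. For the whole step there is a -24.0 kcal/mol reaction energy in free energy (harmonic, 1 atm) between the minima at the two ends of the path at ωB97M-V/def2-TZVP//B3LYP-D3(BJ)/def2-SVP in the gas phase. At this level, the step runs further downhill than the forecaster had judged.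

How high is the climb? The calculation offers a barrier of 17.9 kcal/mol in electronic energy above the separated molecules at B3LYP-D3(BJ)/def2-SVP in the gas phase. Then comes a barrier of 32.6 kcal/mol in free energy (harmonic, 1 atm) above the complex of the two partners at ωB97M-V/def2-TZVP//B3LYP-D3(BJ)/def2-SVP in the gas phase. The blind forecast of 29.0 kcal/mol for the barrier in free energy (harmonic, 1 atm) above the complex of the two partners at ωB97M-V/def2-TZVP//B3LYP-D3(BJ)/def2-SVP in the gas phase was 3.6 kcal/mol too low.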